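`[CH:2]#[N+:1][O-:9].Cc1cccc(/[CH:7]=[N:6]/C)c1`

Look at the ring of five atoms in which the bonds change: C2, N1 and O9 come from one molecule, N6 and C7 from the other. Here is the reaction as drawn, and I want you to trace those labels through it: `[CH:2]#[N+:1][O-:9].Cc1cccc(/[CH:7]=[N:6]/C)c1>>Cc1cccc([C@@H:7]2[O:9][N:1]=[CH:2][N:6]2C)c1`. As drawn, from left to right, this step is a 1,3-dipolar cycloaddition of a nitrile oxide to an imine.

Take `[CH:2]#[N+:1][O-:9]`. C2 carries a single hydrogen and is joined to N1 by a triple bond. N1 carries O9, with the formal positive charge on N1 and the formal negative charge on O9. Then take `C/[N:6]=[CH:7]/c1cccc(C)c1`. C7 carries one hydrogen and a benzene ring with a methyl group at its meta position, and C7 is joined to N6 by a double bond. N6 carries a methyl group.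

Now read the product, `Cc1cccc([C@@H:7]2[O:9][N:1]=[CH:2][N:6]2C)c1`. Two bonds form: C2-N6 and O9-C7. Walk round the new ring with your finger: C7 to O9, O9 to N1, N1 to C2, C2 to N6, N6 back to C7. N6-C7 drops to a single bond. C2 and N1 are drawn with a triple bond on one side of the arrow and a double bond on the other.

A word on the numbers you are about to meet. What follows is electronic energy at B3LYP-D3(BJ)/def2-SVP in the gas phase wherever nothing else is named, with each barrier counted from the complex of the two partners. The charges are IAO charges and the bond orders are of Wiberg's kind, in the IAO basis.

Where on the path does the transition state lie? The transition state comes at 15% of the stretch of the path in which the bonds change. And how far have the two forming bonds come by then? The two forming bonds have made 22% of their change in bond order at the transition state, on average: by that measure (under 40% early, over 60% late) it is early; where it lies on the way, in per cent of the stretch, is another measure. How high is that point? In the calculation it comes out as a barrier of 14.1 kcal/mol in electronic energy above the complex of the two partners at B3LYP-D3(BJ)/def2-SVP in the gas phase. Beside it stands a barrier of 17.5 kcal/mol in electronic energy above the complex of the two partners at ωB97M-V/def2-TZVP//B3LYP-D3(BJ)/def2-SVP in the gas phase.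

Do the two new bonds change at once, or one after the other? Along the path O9-C7 lags behind C2-N6. C2-N6 is half changed at 22% of the stretch of the path in which the bonds change, and O9-C7 is half changed at 50% of that stretch. The path runs in two stages through a single transition state, with no minimum between them.

What do C2-N6 and O9-C7 look like in the middle of the stretch? 51% into the stretch of the path in which the bonds change, the electronic energy at B3LYP-D3(BJ)/def2-SVP in the gas phase stands at 9.4 kcal/mol below the complex of the two partners; C2-N6 is 1.44 Å long (bond order 0.97), O9-C7 is 2.00 Å long (0.48). And where do C2-N6 and O9-C7 stand further on? 99% into that stretch the energy stands at -26.6 kcal/mol; C2-N6 is 1.40 Å long (bond order 1.09), O9-C7 is 1.45 Å long (0.91).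

The point at 99% of that stretch is not the path's end: its energy stands 4.3 kcal/mol above the minimum at the product end of the path. For the step as a whole, the calculation gives a reaction energy of -30.9 kcal/mol in electronic energy between the minima at the two ends of the path at B3LYP-D3(BJ)/def2-SVP in the gas phase.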